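`[H]/[C-:8]=[NH+:2]/[C:4](=O)CC(N)O`

Notes on this one, as drawn: a carbonyl carbon, C4, sits right next to N2, and N2 is double-bonded to C8: `[H]/[C-:8]=[NH+:2]/[C:4](=O)CC(N)O>>[H]/[N:2]=[CH:8]/[C:4](=O)CC(N)O`. In this step, as in every member of its class, a carbon-carbon bond forms and a carbon-nitrogen bond breaks; the members are steps that start from one molecule, all from a public data set and recomputed here. In the steps of one class the same bonds change and the same ones share an atom; the members have at most 10 non-hydrogen atoms.

Reactant first. It is an open chain with a formal charge pair on adjacent atoms. C8 is the chain end: it carries one hydrogen and the formal negative charge. N2 carries one hydrogen and the formal positive charge, and its other single bond goes to C4. C4 holds the carbonyl oxygen and a methylene group. One atom further out, that methylene is attached to a carbon bearing an amino group and a hydroxyl group.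

Now the bonds. C4-N2 breaks and C4-C8 forms, with C4 as the shared atom: the carbonyl carbon passes from the nitrogen to the neighbouring carbon. At the saddle point, C4, N2 and C8 form a ring of three atoms. The product is a neutral imine with no formal charges: the new C4-C8 bond makes C8 a carbon bearing one hydrogen and the carbonyl group, and N2 is now the chain end, bearing just its hydrogen.

Counted from the minimum at the reactant end of the path: electronic energies, gas phase, geometries from B3LYP-D3(BJ)/def2-SVP throughout. The barrier of this step: 27.5 kcal/mol at B3LYP-D3(BJ)/def2-SVP; 28.6 kcal/mol at ωB97M-V/def2-TZVP; the move, +1.1 kcal/mol. Eight of ten of the 155 steps of its class computed alike show a move between -5.1 kcal/mol and +6.3 kcal/mol, with a median of +0.3 kcal/mol: this step lies inside that span. In the median the class hardly moves, by +0.3 kcal/mol: what matters is the allowance; for a next step computed alike expect the barrier at ωB97M-V/def2-TZVP within 6.0 kcal/mol of its barrier at B3LYP-D3(BJ)/def2-SVP plus the class's median: eight of ten or more of the counted steps lay inside. Two distances for this step: 1.1 kcal/mol between its barriers at B3LYP-D3(BJ)/def2-SVP and at ωB97M-V/def2-TZVP as they stand, 0.8 kcal/mol once the median is added (27.8 kcal/mol): the latter is within the allowance. This step belongs to the 155 steps counted.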